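`CC[n:6]1[n:5][n:1][c:4](-c2ccccc2)[n:8]1`

An ethyl group sits on N6 and a phenyl group sits on C4: `CC[n:6]1[n:5][n:1][c:4](-c2ccccc2)[n:8]1>>CC[N-:6][N+:8]#[C:4]c1ccccc1.[N:5]#[N:1]`. The reactant is a five-membered ring of four nitrogens and one carbon. I read the labels around that ring. N6 is bonded to N5, N5 to N1, N1 to C4, C4 to N8, and N8 back to N6. So two bonds must break: C4-N1 and N6-N5. N5 and N1 leave as a pair. N6, N8 and C4 stay together as a chain, with the ethyl group on one end and the phenyl group on the other. The product chain is drawn with a negative charge on N6 and a positive charge on N8.

The step drawn here, read from left to right, is a loss of dinitrogen from a 2,5-disubstituted tetrazole to a nitrile imine.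

What would I expect from the structures? The forecaster reasoned that opening the delocalized ring would cost its stabilization plus two ring bonds. It argued that the strong triple bond of dinitrogen should count against that cost. The forecaster judged the nitrile imine a high-energy species, and it expected the ethyl group to stabilize the negative charge poorly. The step should then stay uphill in electronic energy. The forecaster reasoned that both bonds must be partly broken before the new triple bonds form, so the barrier should stand above the reaction energy.

Now I need energies. The level is ωB97M-V/def2-TZVP//B3LYP-D3(BJ)/def2-SVP in the gas phase and the energies are given in electronic energy, unless something else is named; a barrier is counted from the minimum at the reactant end of the path. I begin with the bare climb. The calculation finds a 52.0 kcal/mol barrier in electronic energy above the minimum at the reactant end of the path at ωB97M-V/def2-TZVP//B3LYP-D3(BJ)/def2-SVP in the gas phase. On the height of that climb, the blind forecast of 41.0 kcal/mol for the barrier in electronic energy above the minimum at the reactant end of the path at ωB97M-V/def2-TZVP//B3LYP-D3(BJ)/def2-SVP in the gas phase came out 11.0 kcal/mol too low.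

Next I add zero-point energy. With it I write down a 48.2 kcal/mol barrier in electronic energy with zero-point energy above the minimum at the reactant end of the path at ωB97M-V/def2-TZVP//B3LYP-D3(BJ)/def2-SVP in the gas phase. The enthalpy of activation is the heat content of the saddle point minus that of the reactant minimum. My entry for it is a 48.9 kcal/mol barrier in enthalpy above the minimum at the reactant end of the path at ωB97M-V/def2-TZVP//B3LYP-D3(BJ)/def2-SVP in the gas phase. Free energy is the next kind. I commit to a 47.1 kcal/mol barrier in free energy (harmonic, 1 atm) above the minimum at the reactant end of the path at ωB97M-V/def2-TZVP//B3LYP-D3(BJ)/def2-SVP in the gas phase. Now the low modes get their own treatment. That entry is a 47.5 kcal/mol barrier in free energy (low modes after Grimme, 1 atm) above the minimum at the reactant end of the path at ωB97M-V/def2-TZVP//B3LYP-D3(BJ)/def2-SVP in the gas phase. Then I change the standard state. The two entries become a 47.1 kcal/mol barrier in free energy (harmonic, 1 M) above the minimum at the reactant end of the path at ωB97M-V/def2-TZVP//B3LYP-D3(BJ)/def2-SVP in the gas phase and a 47.5 kcal/mol barrier in free energy (low modes after Grimme, 1 M) above the minimum at the reactant end of the path at ωB97M-V/def2-TZVP//B3LYP-D3(BJ)/def2-SVP in the gas phase.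

I go back to the bare climb and keep the structures fixed. Keeping the structures of the saddle point and of the minima on both sides as B3LYP-D3(BJ)/def2-SVP gave them, the barrier in electronic energy above the minimum at the reactant end of the path in the gas phase is 44.2 kcal/mol at B3LYP-D3(BJ)/def2-SVP, 43.2 kcal/mol at B3LYP/6-31G(d), 50.8 kcal/mol at M06-2X/def2-TZVP, 55.7 kcal/mol at ωB97X-D/def2-SVP and 52.0 kcal/mol at ωB97M-V/def2-TZVP. I take two of those apart, one at a time. Set against B3LYP-D3(BJ)/def2-SVP, M06-2X/def2-TZVP//B3LYP-D3(BJ)/def2-SVP raises the barrier, counted from the minimum at the reactant end of the path, by 6.5 kcal/mol, both in electronic energy in the gas phase. Set against B3LYP-D3(BJ)/def2-SVP, ωB97X-D/def2-SVP//B3LYP-D3(BJ)/def2-SVP raises the barrier, counted from the minimum at the reactant end of the path, by 11.5 kcal/mol, both in electronic energy in the gas phase.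

Solvent comes last, with two continuum models for each of two solvents. Going from the gas phase to a conductor-like polarizable continuum model of toluene at B3LYP-D3(BJ)/def2-SVP, in electronic energy, raises the barrier, counted from the minimum at the reactant end of the path, by 1.6 kcal/mol. Going from the gas phase to the SMD (solvation model based on density) continuum model of toluene at B3LYP-D3(BJ)/def2-SVP, in electronic energy, raises the barrier, counted from the minimum at the reactant end of the path, by 2.6 kcal/mol. I turn to the second solvent. Going from the gas phase to a conductor-like polarizable continuum model of acetonitrile at B3LYP-D3(BJ)/def2-SVP, in electronic energy, raises the barrier, counted from the minimum at the reactant end of the path, by 2.9 kcal/mol. Going from the gas phase to the SMD (solvation model based on density) continuum model of acetonitrile at B3LYP-D3(BJ)/def2-SVP, in electronic energy, raises the barrier, counted from the minimum at the reactant end of the path, by 4.1 kcal/mol.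

One question remains: where does the step lead? The path ends at a reaction energy in electronic energy between the minima at the two ends of the path at ωB97M-V/def2-TZVP//B3LYP-D3(BJ)/def2-SVP in the gas phase that comes to 27.2 kcal/mol. Beside it I set a reaction energy in electronic energy between the minima at the two ends of the path at B3LYP-D3(BJ)/def2-SVP in the gas phase that comes to 25.6 kcal/mol. The blind forecast of 20.0 kcal/mol for the reaction energy in electronic energy between the minima at the two ends of the path at ωB97M-V/def2-TZVP//B3LYP-D3(BJ)/def2-SVP in the gas phase came out 7.2 kcal/mol too low.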